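`C[Si-:8](C)[S@@H+:6]c1ccc(C(F)(F)F)cc1`

Si8 carries two methyl groups and S6 carries a benzene ring in the reaction as drawn, `C[Si-:8](C)[S@@H+:6]c1ccc(C(F)(F)F)cc1>>C[SiH:8](C)[S:6]c1ccc(C(F)(F)F)cc1`. That ring bears a trifluoromethyl group para to the sulfur atom, and H6 stands on S6 in the reactant.

As drawn, from left to right, this step is a shift of a hydrogen from sulfur to silicon in the Lewis adduct of a silylene with a single thiol molecule, the second half of the insertion into the S-H bond, computed in the gas phase.

Which formal charges does the reactant carry? Si8 bears a minus charge and S6 a plus charge, on two directly bonded atoms. Si8 has three bonds in this drawing, to the two methyl carbons and to S6. S6 has three as well, to Si8, to the ring carbon and to H6.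

Which bonds change? H6 passes from S6 to Si8. The S6-H6 bond breaks and the Si8-H6 bond forms.

What does the product look like at these atoms? Si8 has four bonds, the new one being to the former H6, and S6 has two, to Si8 and to the ring carbon. Neither atom bears a formal charge in the product.

A barrier is counted from the reactant at its lowest located minimum; a solvent model enters by single points alone, on the geometries optimised in the gas phase; barriers are told in electronic energy, at B3LYP-D3(BJ)/def2-SVP.

This step's barrier stands at 5.4 kcal/mol in the gas phase and at 8.9 kcal/mol in a conductor-like polarizable continuum model of acetonitrile: the change of medium shifts the barrier by +3.5 kcal/mol.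

Among the steps counted for the class, 141 in all, eight of ten shifts lie from +2.8 kcal/mol to +4.6 kcal/mol, around a median of +3.7 kcal/mol; this step belongs to those counted and lies within that span.

Should a further step of the class come up, to get the barrier in the conductor-like model of acetonitrile, add 3.7 kcal/mol to the one in the gas phase, the margin being 0.9 kcal/mol (so far does the span reach from its median); such a margin leaves the continuum model's own error aside.

For the step at hand, 5.4 kcal/mol plus 3.7 kcal/mol gives 9.1 kcal/mol; the calculation in the conductor-like model of acetonitrile gives 8.9 kcal/mol, and that leaves 0.2 kcal/mol, inside the margin; had nothing been added, 3.5 kcal/mol would lie between the two.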